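The drawing tells us which groups sit at the reacting atoms: `C1CC[C:3](=[CH2:1])[C:9](=[CH2:6])C1.c1ccc([CH:2]=[S:7])cc1>>c1ccc([C@H:2]2[CH2:6][C:9]3=[C:3](CCCC3)[CH2:1][S:7]2)cc1`. The step drawn here, read from left to right, is a hetero-Diels-Alder reaction of a diene with a thiocarbonyl compound. The left side holds two molecules. The diene is a cyclohexane ring with two neighbouring ring carbons, C3 and C9, and each of these carries a methylene group by a double bond: C1 on C3, C6 on C9. Both ends of the diene, C1 and C6, are plain methylene carbons with no substituent. The partner is thiobenzaldehyde, whose carbon C2 is double-bonded to the sulfur S7 and carries a phenyl group and one hydrogen. The right side holds one molecule, a sulfide with two fused rings of six atoms each. Two bonds are new on this side: C6-C2 joins one methylene end of the diene to the phenyl-bearing carbon, and C1-S7 joins the other methylene end to the sulfur. The three drawn double bonds of the left side are gone. C3-C1 drops to a single bond, C6-C9 drops to a single bond, and C2-S7 drops to a single bond. C9-C3 rises to a double bond, and that double bond lies at the fusion of the two rings. S7 is now a ring sulfide, and the phenyl group stands on the carbon next to it. C2 is a stereocentre in the product, drawn as one mirror form.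

Both reaction energies are taken between the separate, relaxed molecules of the two sides, the reactant side's energy being taken off the product side's; the class is one in which two molecules become one; geometries, harmonic frequencies and energies are all computed at B3LYP-D3(BJ)/def2-SVP in the gas phase. A correction of +3.9 kcal/mol leads from this step's reaction energy of -39.1 kcal/mol in electronic energy to -35.2 kcal/mol with zero-point energy. Joining two molecules into one turns part of their free motion into vibrations; each vibration holds zero-point energy even at absolute zero, and the product side carries more of that energy: the surplus is the correction. For the 30,156 computed steps of whatever class in which two molecules become one, the largest with 28 non-hydrogen atoms, the corrections centre on a median of +4.5 kcal/mol, with four in five between +3.4 kcal/mol and +5.6 kcal/mol; for a similar step of a class not counted here the rule by the count of molecules says: add 4.5 kcal/mol to its electronic reaction energy; margin 1.1 kcal/mol. That margin comes from the classes counted, most of them cycloadditions, and holds less often outside them. In this one class 160 steps are counted: median correction +3.9 kcal/mol, four fifths of them between +3.1 kcal/mol and +4.7 kcal/mol; the step told here stands inside that range. The class's rule gives a further step's reaction energy with zero-point energy as its electronic reaction energy plus 3.9 kcal/mol, and its margin is 0.8 kcal/mol, that range's farthest reach from its median, which covers at least four in five of the counted steps; such a margin covers the correction alone and says nothing of how accurate either reaction energy is. Here the rule by the count of molecules yields -34.6 kcal/mol and the calculation -35.2 kcal/mol: a gap of 0.6 kcal/mol, inside that rule's margin of 1.1 kcal/mol. With the class's median, -39.1 kcal/mol plus 3.9 kcal/mol, the estimate for this step, -35.2 kcal/mol, meets the computed value to the tenth; here the class's rule comes nearer.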